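`Br[c:11]1[n:7][n:4][cH:2][n:10][n:6]1.CO[C:9]#[CH:5]`

In the drawing, bromine sits on C11 of the six-membered ring, and C2, the ring carbon across from it, carries a hydrogen. N7 and N4 link these two carbons on one side, N6 and N10 on the other. On the alkyne, the methoxy group sits on C9 and a hydrogen on C5. The reaction as drawn is `Br[c:11]1[n:7][n:4][cH:2][n:10][n:6]1.CO[C:9]#[CH:5]>>CO[C:9]1=[CH:5][C@@H:2]2[N:4]=[N:7][C@@:11]1(Br)[N:6]=[N:10]2`. The step drawn here, read from left to right, is a Diels-Alder reaction of an azine with an alkyne. Two bonds form, C11-C9 and C2-C5. In the product, C11 and C2 are joined by three bridges: N7 with N4, N6 with N10, and C9 with C5.

From these structures the forecaster reasoned that both new bonds would form at one saddle point with no intermediate. It concluded that the path would run in a single stage. The forecaster reasoned that the methoxy group would make C5 the nucleophilic end of the alkyne. It thought that both ring carbons would be electrophilic, and that the bromine would encumber C11. The forecaster expected the bond between C5 and the hydrogen-bearing C2 to develop first, and it expected C11-C9 to close only on the descent toward the product. For the height of the barrier, the forecaster thought that the halogen would lower the empty orbital of the ring; it also thought that an alkyne would be a stiffer partner than an alkene. The forecaster judged that a strongly exothermic but very asynchronous step would have a central transition state.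

For what follows, the setting, unless another is named: electronic energy, B3LYP-D3(BJ)/def2-SVP, the gas phase, with a barrier measured from the complex of the two partners. By bond order is meant the Wiberg bond order in the IAO basis, by charge the IAO charge.

How many stages does the path have? The blind forecast that the path would run in one stage holds: the path has a single stage.

Take C11 with C9 and C2 with C5: at 1% of the stretch of the path in which the bonds change, the electronic energy at B3LYP-D3(BJ)/def2-SVP in the gas phase is 8.1 kcal/mol above the complex of the two partners, with C11-C9 at 2.88 Å (bond order 0.03), C2-C5 at 2.46 Å (0.09).

Where does the transition state lie? The transition state comes at 34% of the stretch of the path in which the bonds change. The blind forecast that the transition state would be central does not hold: early or late is judged here by the bond orders: on average the two forming bonds have come 29% of their way at the transition state (early under 40%, late over 60%), which makes it early; the place on the way, in per cent of the stretch, is a second measure. C2-C5 is further along than C11-C9 at the transition state.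

How high is that saddle point? The calculation gives a 21.4 kcal/mol barrier in electronic energy above the complex of the two partners at ωB97M-V/def2-TZVP//B3LYP-D3(BJ)/def2-SVP in the gas phase. Beside it stands a 17.4 kcal/mol barrier in electronic energy above the complex of the two partners at B3LYP-D3(BJ)/def2-SVP in the gas phase. The blind forecast of 14.0 kcal/mol for the barrier in electronic energy above the complex of the two partners at B3LYP-D3(BJ)/def2-SVP in the gas phase lies 3.4 kcal/mol under the calculated value.

Do C11-C9 and C2-C5 change together or one after the other? The blind forecast that C2-C5 would change before C11-C9 along the path holds: along the path C2-C5 changes before C11-C9. C2-C5 has made half of its change by 38% of the stretch of the path in which the bonds change, and C11-C9 has made half of its change by 69% of that stretch.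

Turning again to C11-C9 and C2-C5, at 99% of the stretch of the path in which the bonds change, the electronic energy at B3LYP-D3(BJ)/def2-SVP in the gas phase is 29.9 kcal/mol below the complex of the two partners, with C11-C9 at 1.62 Å (bond order 0.90), C2-C5 at 1.51 Å (1.01). From the point at 99% of that stretch the energy has 5.6 kcal/mol yet to fall to the minimum at the product end of the path. The step carries a reaction energy that comes to -35.5 kcal/mol in electronic energy between the minima at the two ends of the path at B3LYP-D3(BJ)/def2-SVP in the gas phase.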